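Let us put the step on the board: `CCC[C@H]1C[C@@H:9]2[C:1](=O)[O:5][C@H:4]1[CH:7]=[CH:2]2>>O=[C:1]=[O:5].CCC[C@H]1C[CH:9]=[CH:2][CH:7]=[CH:4]1`. Now look at what sits around the reacting atoms. C1 is a carbonyl carbon and carries the ring oxygen O5, so the two belong to an ester group. C9 is joined to C1, to the alkene carbon C2 and to a ring methylene group. C4 is joined to O5, to the alkene carbon C7 and to the ring carbon that bears the propyl group. The propyl group therefore stands next to C4, on a carbon that takes part in no drawn change. The carbocycle of the drawing has six members, and the ester group bridges it. That bridge runs from C9 to C4.

The step drawn here, read from left to right, is a retro-Diels-Alder loss of carbon dioxide from the bicyclic adduct of a 2-pyrone and an alkene.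

On the right of the arrow we find carbon dioxide and a cyclohexadiene that still carries the propyl group. C9-C1 and C4-O5 break in the same step. C9-C2, C7-C4 and C1-O5 rise to double bonds. C2-C7 drops to a single bond.

What would one expect from these structures alone? The forecaster reasoned that an ester carbon-oxygen bond and a carbon-carbon bond would both have to break in one step. The forecaster expected that cost to set the barrier. The forecaster argued that carbon dioxide would be an exceptionally stable fragment to release. The opening of the bicycle and the conjugated diene should add to that gain. One would expect the step to run clearly downhill in electronic energy.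

Time for numbers. Here the level is ωB97M-V/def2-TZVP//B3LYP-D3(BJ)/def2-SVP in the gas phase, energies are told in electronic energy and a barrier is measured from the reactant at its lowest located minimum, save where something else is named. The calculation finds a barrier of 38.6 kcal/mol above the reactant at its lowest located minimum, in electronic energy at ωB97M-V/def2-TZVP//B3LYP-D3(BJ)/def2-SVP in the gas phase. The blind forecast of 33.0 kcal/mol for the barrier in electronic energy above the reactant at its lowest located minimum at ωB97M-V/def2-TZVP//B3LYP-D3(BJ)/def2-SVP in the gas phase turned out 5.6 kcal/mol too low.

A second starting point is on the board: the minimum at the reactant end of the path. That count gives a barrier of 38.6 kcal/mol above the minimum at the reactant end of the path, in electronic energy at ωB97M-V/def2-TZVP//B3LYP-D3(BJ)/def2-SVP in the gas phase.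

Now we hold the geometries fixed and change the method. With the saddle point and the minima on both sides kept as optimised at B3LYP-D3(BJ)/def2-SVP, the barrier in electronic energy above the reactant at its lowest located minimum in the gas phase comes to 31.8 kcal/mol at B3LYP-D3(BJ)/def2-SVP, 30.9 kcal/mol at B3LYP-D3(BJ)/6-31G(d), 35.8 kcal/mol at ωB97X-D/6-311+G(d,p), 36.6 kcal/mol at ωB97X-D/def2-TZVP and 38.6 kcal/mol at ωB97M-V/def2-TZVP. We can also take each change on its own, against the level of the geometries. In electronic energy in the gas phase, the change from B3LYP-D3(BJ)/def2-SVP to B3LYP-D3(BJ)/6-31G(d)//B3LYP-D3(BJ)/def2-SVP moves the barrier, counted from the reactant at its lowest located minimum, by 0.9 kcal/mol: the two values count as about the same. Next, in electronic energy in the gas phase, the change from B3LYP-D3(BJ)/def2-SVP to ωB97X-D/6-311+G(d,p)//B3LYP-D3(BJ)/def2-SVP raises the barrier, counted from the reactant at its lowest located minimum, by 4.0 kcal/mol. Then, in electronic energy in the gas phase, the change from B3LYP-D3(BJ)/def2-SVP to ωB97X-D/def2-TZVP//B3LYP-D3(BJ)/def2-SVP raises the barrier, counted from the reactant at its lowest located minimum, by 4.8 kcal/mol.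

Last comes the surrounding medium. We take one solvent with two continuum models. Going from the gas phase to a conductor-like polarizable continuum model of acetonitrile at B3LYP-D3(BJ)/def2-SVP, in electronic energy, lowers the barrier, counted from the reactant at its lowest located minimum, by 2.3 kcal/mol. Going from the gas phase to the SMD (solvation model based on density) continuum model of acetonitrile at B3LYP-D3(BJ)/def2-SVP, in electronic energy, lowers the barrier, counted from the reactant at its lowest located minimum, by 1.9 kcal/mol. Now the second solvent, again with two models. Going from the gas phase to a conductor-like polarizable continuum model of toluene at B3LYP-D3(BJ)/def2-SVP, in electronic energy, lowers the barrier, counted from the reactant at its lowest located minimum, by 1.2 kcal/mol. Going from the gas phase to the SMD (solvation model based on density) continuum model of toluene at B3LYP-D3(BJ)/def2-SVP, in electronic energy, moves the barrier, counted from the reactant at its lowest located minimum, by 0.9 kcal/mol: the two values count as about the same.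

Where does the step lead? The path closes with a reaction energy that comes to -3.6 kcal/mol between the minima at the two ends of the path, in electronic energy at ωB97M-V/def2-TZVP//B3LYP-D3(BJ)/def2-SVP in the gas phase. We also note a reaction energy that comes to -6.5 kcal/mol between the minima at the two ends of the path, in electronic energy at B3LYP-D3(BJ)/def2-SVP in the gas phase. The board then carries a reaction energy that comes to -0.8 kcal/mol between the separate, relaxed molecules of the two sides, in electronic energy at ωB97M-V/def2-TZVP//B3LYP-D3(BJ)/def2-SVP in the gas phase. The blind forecast of -14.0 kcal/mol for the reaction energy in electronic energy between the separate, relaxed molecules of the two sides at ωB97M-V/def2-TZVP//B3LYP-D3(BJ)/def2-SVP in the gas phase turned out 13.2 kcal/mol too low.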